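Student: What does it take for this to happen: `CC(=O)[C:9](C)=[N+:7]=[N-:3].CCN(C)[C:1]#[N:5]>>CCN(C)[C:1]1=[N:5][N:3]=[N:7][C@:9]1(C)C(C)=O`?

Tutor: Two bonds have to form, C9-C1 and N3-N5. C9-N7 drops to a single bond, and C1-N5 drops to a double bond. N7-N3 is drawn double on both sides. The step drawn here, read from left to right, is a 1,3-dipolar cycloaddition of a diazo compound to a cyano group. Partner A is `CC(=O)[C:9](C)=[N+:7]=[N-:3]`, which bears N3, N7 and C9, and partner B is `CCN(C)[C:1]#[N:5]`, which bears C1 and N5.

Now look at what sits on the reacting atoms. C9 carries a methyl group and an acetyl group, and C1 carries a nitrogen with an ethyl and a methyl group. N7 stands between C9 and N3, so the new bonds join the two ends of that chain to the two ends of the cyano group. Follow them round and you get a ring of five atoms: C9, C1, N5, N3 and N7.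

That leaves several open questions. Does the path stop at an intermediate, or does it run straight through? How far have the new bonds come at the transition state? Which partner gives electrons, and what does bending each one cost? How high is the climb, and where does it end?

Start with the path: the path has a single stage. Its saddle point has a single imaginary frequency of 413i cm-1. The optimised structure there has lengths of 2.13 Å for C9-C1 and 2.09 Å for N3-N5 at the transition state. The finished ring has C9-C1 measuring 1.52 Å at the product end of the path, with N3-N5 measuring 1.39 Å.

To follow the progress in bonding, note that the bond orders are of Wiberg's kind, in the IAO basis and the charges are IAO charges, at B3LYP-D3(BJ)/def2-SVP. The bond order of C9-C1 at the transition state, 0.38, and that of N3-N5, 0.36, are about the same. The drawn multiple bonds at this point show a C9-N7 bond order of 1.14 at the transition state, a C1-N5 bond order of 2.28 and an N7-N3 bond order of 2.32. On average the two forming bonds stand at 35% of their change in bond order, and this is an early transition state.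

Next, the electrons. Partner A has given up 0.13 e of charge at the transition state, and partner B has taken up 0.13 e of charge at the transition state.

For the energies, the setting, unless another is named: electronic energy, ωB97X-D/def2-SVP//B3LYP-D3(BJ)/def2-SVP, the gas phase, with a barrier measured from the complex of the two partners. The climb comes out as a 32.7 kcal/mol barrier in electronic energy above the complex of the two partners at ωB97X-D/def2-SVP//B3LYP-D3(BJ)/def2-SVP in the gas phase.

Bending each partner into shape has its own price. The electronic distortion energy of partner A at B3LYP-D3(BJ)/def2-SVP in the gas phase, 26.0 kcal/mol, is larger than that of partner B, 17.5 kcal/mol. The 26.0 kcal/mol of electronic energy to distort partner A, the 17.5 kcal/mol of electronic energy to distort partner B and the electronic interaction energy of -22.9 kcal/mol between them add up to the barrier of 20.6 kcal/mol in electronic energy above the separated molecules at B3LYP-D3(BJ)/def2-SVP in the gas phase.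

And the end of the step? The ring closes with a reaction energy that comes to -14.8 kcal/mol in electronic energy between the minima at the two ends of the path at ωB97X-D/def2-SVP//B3LYP-D3(BJ)/def2-SVP in the gas phase.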